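`C([C@@H]([CH2:10][CH:9]1[CH2:2][CH2:8][C:7]([c:3]2cccc[cH:5]2)([CH2:6][CH2:4]1)[c:1]1ccccc1)C[C@@H](C(O)=O)N)(=O)O`

The same drawing serves both sides of this step, and on both sides C7 carries its phenyl rings while C9 carries, through C10, a chain ending in an amino group and carboxylic acid groups: `C([C@@H]([CH2:10][CH:9]1[CH2:2][CH2:8][C:7]([c:3]2cccc[cH:5]2)([CH2:6][CH2:4]1)[c:1]1ccccc1)C[C@@H](C(O)=O)N)(=O)O`

No bond forms or breaks: this is a cyclohexane ring leaving its chair. Now read the moving part off the drawing: it is the ring C9-C2-C8-C7-C6-C4. C9 and C7 face each other across this ring, with C2 and C8 forming the bridge along its near edge and C4 and C6 along its far edge. Both phenyl rings hang on C7, through C1 and through C3. The source of both geometries and energies is a neural network potential named OrbMol v2. Where does the ring begin? The chair is the one in which C10 on C9 is equatorial, C1 on C7 is axial and C3 on C7 is equatorial. Where does it go? The ring sets out as a chair and ends as a twist-boat.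

A forecaster took plain cyclohexane as the scale, with a crest like a half-chair, strong eclipsing along part of the ring and a twist-boat well beyond it. The phenyl rings on C7 looked like the main disturbance, since the axial ring on C1 pressed its ortho hydrogens against the axial hydrogens on its face and crowded its partner on C3. The twist-boat seemed to ease those contacts by letting both groups splay into more equal positions, which led the forecaster to place the end somewhat below the parent's value. Part of that relief was expected at the crest, yet the quaternary C7 resisted torsional change and added eclipsing if it sat in the flattened section, and the barrier was judged to fall by less than the end energy. The equatorial C10 could stay pseudo-equatorial at little cost, and the remote chain was expected to follow along with its internal hydrogen bonds intact. The forecaster settled on a barrier a little below the parent's.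

What did the calculation find? Energies are gas-phase electronic energy, counted from the first minimum. From the chair, the ring crosses a barrier of 14.9 kcal/mol. The path started from one starting conformer. The end lies 4.5 kcal/mol above the start, and the twist-boat faces a barrier of 10.4 kcal/mol for the way back. The ring's puckering amplitude moves from 0.58 Å through 0.59 Å at the top of the barrier to 0.79 Å. What else moves? The group joined through C7-C3 turns as well. The potential approximates ωB97M-V in def2-TZVPD. How did the forecast fare? On the barrier the forecaster named 10.0 kcal/mol, which is 4.9 kcal/mol too low. The guess of 4.5 kcal/mol for end minus start met the computed value. Must the chair you started from be the ring's best? A chair with an axial group need not be the lower of the ring's two chairs. The step ends before the other chair, which was not computed.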